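In `[H]/N=N/[CH:7]=[N:4]\[H]`, C7 carries one hydrogen and an azo group, and it is doubly bonded to N4, which bears a hydrogen of its own. In `N=[C:1](N)[NH2:8]`, C1 carries three nitrogens: an imine nitrogen, an amino nitrogen and the amino nitrogen N8. These two partners give `[H]/N=N/[CH:7]([NH:4]/[C:1](N)=N/[H])[NH2:8]`. In this step N8-C7 forms, C1-N4 forms, C1-N8 breaks and C7-N4 drops to a single bond, so N8 passes from C1 to C7. At the transition state the reacting atoms make up a ring of four atoms.

From these structures one would expect the path to open with N8 adding to C7. The forecaster reasoned that the neighbouring azo group would make C7 electrophilic, and mistook N8 for the best nucleophile available, which is in fact the imine nitrogen on C1. Negative charge should then gather on N4, which would swing onto C1. Only then should C1-N8 let go, since the forecaster thought its cleavage the expensive part of the motion. The transition state should therefore lie late, toward the product side. A distinct second phase would come in the descent, so the path was expected to run in two stages. The forecaster judged such a four-center exchange to be costly, with no acid or base to shuttle protons.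

Bond orders are Wiberg bond orders in the IAO basis. Unless something else is named, an energy here is an electronic energy at B3LYP-D3(BJ)/def2-SVP in the gas phase, and a barrier is counted from the complex of the two partners. The bond to watch at C7 is N8-C7: at 25% of the stretch of the path in which the bonds change the electronic energy at B3LYP-D3(BJ)/def2-SVP in the gas phase is 37.7 kcal/mol above the complex of the two partners, with N8-C7 at 1.92 Å (bond order 0.30), C1-N4 at 2.47 Å (0.02), C1-N8 at 1.44 Å (0.98).

Where does the transition state lie? The transition state lies at 59% of the stretch of the path in which the bonds change. On its place along the path, the blind forecast that the transition state would be late does not hold: judged by how far the bond changes have come, the transition state is central.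

How high is it? The calculation gives a barrier of 58.5 kcal/mol in electronic energy above the complex of the two partners at B3LYP-D3(BJ)/def2-SVP in the gas phase. Beside it stands a barrier of 54.4 kcal/mol in electronic energy above the complex of the two partners at ωB97M-V/def2-TZVP//B3LYP-D3(BJ)/def2-SVP in the gas phase. The blind forecast of 38.0 kcal/mol for the barrier in electronic energy above the complex of the two partners at B3LYP-D3(BJ)/def2-SVP in the gas phase lies 20.5 kcal/mol under the calculated value.

Do N8-C7 and C1-N8 change together or one after the other? The blind forecast that N8-C7 would change before C1-N8 along the path holds: along the path C1-N8 lags behind N8-C7. N8-C7 is half changed at 36% of the stretch of the path in which the bonds change. C1-N8 is half changed at 71% of that stretch. For C1-N4, C1-N4 is half changed at 63% of that stretch. At the saddle point itself, at the transition state, N8-C7 is further along than C1-N8, and at the transition state, C1-N4 is less advanced than N8-C7. Regarding the overall course, the blind forecast that the path would run in two stages does not hold: the path runs in one stage.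

The bonds to read at C1 are C1-N4 and C1-N8: at 75% of the stretch of the path in which the bonds change the electronic energy at B3LYP-D3(BJ)/def2-SVP in the gas phase is 52.8 kcal/mol above the complex of the two partners, with N8-C7 at 1.48 Å (bond order 0.94), C1-N4 at 1.64 Å (0.76), C1-N8 at 1.76 Å (0.48). The point at 75% of that stretch is not the path's end: its energy stands 57.1 kcal/mol above the minimum at the product end of the path. The step comes with a -4.3 kcal/mol reaction energy in electronic energy between the minima at the two ends of the path at B3LYP-D3(BJ)/def2-SVP in the gas phase.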